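The bonds to be made in `Fc1c(F)c(F)c([N:4]=[N+:1]=[N-:5])c(F)c1F.FC(F)(F)[C:8]#[CH:2]>>Fc1c(F)c(F)c(-[n:4]2[n:1][n:5][cH:2][c:8]2C(F)(F)F)c(F)c1F` are N4-C8 and N5-C2, and each joins one end of the azide chain to one end of the alkyne. As drawn, from left to right, this step is a 1,3-dipolar cycloaddition of an azide to an alkyne. The azide, `[N-:5]=[N+:1]=[N:4]c1c(F)c(F)c(F)c(F)c1F`, is a six-membered benzene ring with a fluorine atom on each of five carbons and the azide group on the sixth. That group is a chain of three nitrogen atoms. N4 is bonded to the ring carbon, N1 stands in the middle of the chain with a formal positive charge, and N5 is the terminal atom with a formal negative charge. N1 is drawn with a double bond to each of its two nitrogen neighbours, one of these being N1-N5. The alkyne, `[CH:2]#[C:8]C(F)(F)F`, is a three-carbon molecule whose C8-C2 triple bond is its reacting unit. C8 carries the trifluoromethyl group and C2 carries a hydrogen atom. The drawn reaction pairs the atoms in one specific way: N4, the nitrogen attached to the fluorinated benzene ring, bonds to C8, the carbon with the trifluoromethyl group, and N5, the unsubstituted nitrogen, bonds to C2, the carbon with the hydrogen atom. Every atom of both molecules stays in the product, and N1-N5 and C8-C2 both remain as ring bonds. The formal charges of the azide group are gone in the neutral product, `Fc1c(F)c(F)c(-[n:4]2[n:1][n:5][cH:2][c:8]2C(F)(F)F)c(F)c1F`. What is new in it is a five-membered triazole ring of N4, N1, N5, C2 and C8, closed by N4-C8 and N5-C2. N4 bears the fluorinated benzene ring, C8 the trifluoromethyl group and C2 the hydrogen atom.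

Both barriers count from the separated molecules, at B3LYP-D3(BJ)/def2-SVP, with geometries and harmonic frequencies of that level, as ideal gases at 298.15 K and 1 atm each; in this class two molecules meet at the saddle point. Added here are the changes in zero-point energy and thermal enthalpy and the entropy term, which is minus the temperature times the change in entropy. A correction of +13.0 kcal/mol leads from 9.8 kcal/mol in electronic energy to 22.8 kcal/mol in free energy. The entropy term alone comes to +12.6 kcal/mol: at the saddle point two molecules move as one unit, and free motion has turned into vibration. Four in five of 132 counted reactions of the class show a correction from +11.5 kcal/mol to +14.1 kcal/mol, median +12.4 kcal/mol; here it lies inside that range. A margin of 1.7 kcal/mol around the electronic barrier plus 12.4 kcal/mol took in at least four in five of these reactions: keep it for a further reaction. For this reaction the sum is 22.2 kcal/mol, the computed barrier 22.8 kcal/mol: a gap of 0.6 kcal/mol, inside the margin.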